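Begin with the view the forecaster had. It could see the two structures, the bonds that change, and what it was being asked. It could see no number from the calculation: no energy, no length, no bond order. Partner A is `[H]/N=[C:8](\[OH:4])C=C`, which bears O4 and C8, and partner B is `[CH:9]#[CH:5]`, which bears C5 and C9. Take a moment with partner A. Its carbon C8 carries three things: the hydroxyl oxygen O4, a double bond to the imine nitrogen, and a vinyl group. Partner B is the bare triple bond between C5 and C9, with one hydrogen on each carbon and no other group.

What must happen to these atoms? C8-O4 breaks. O4 forms a new bond to C5, and C8-C9 forms as a new bond as well. That makes two bonds that form and one that breaks, while C5-C9, drawn triple in partner B, is drawn double in the product. In the product the hydroxyl group sits on C5, and the imine nitrogen and the vinyl group stay on C8. The reacting atoms C8, O4, C5 and C9 make up a ring of four atoms at the transition state.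

What did the forecaster make of that? The forecaster pictured the step as an insertion of the triple bond into the carbon-oxygen bond. It judged that a thermal four-centre process of this kind would have no easy path open to it. The forecaster reasoned that the imine nitrogen on C8 would strengthen the carbon-oxygen bond and raise the cost of stretching it. It thought the vinyl group and the plain triple bond would offer only limited help. The forecaster concluded that all of this should push the barrier up.

And the geometry? The forecaster assumed that a four-centre transition state would be roughly balanced between bonds made and bonds broken. It expected C8-O4 to be strongly stretched. It expected the forming C5-O4 bond to be somewhat shorter than that stretched bond. The forecaster reasoned that the strong carbon-oxygen bond would have to be largely broken before the new one could mature. It concluded that the transition state should be central.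

Now you can open the calculation, and a convention comes with it: unless something else is named, an energy here is an electronic energy at ωB97M-V/def2-TZVP on geometries from B3LYP-D3(BJ)/def2-SVP in the gas phase, and a barrier is counted from the complex of the two partners. Where do the two ends of the path stand? The step has a reaction energy in electronic energy between the minima at the two ends of the path at ωB97M-V/def2-TZVP//B3LYP-D3(BJ)/def2-SVP in the gas phase that comes to -30.2 kcal/mol. And how high is the pass between them? One figure is a 59.3 kcal/mol barrier in electronic energy above the separated molecules at B3LYP-D3(BJ)/def2-SVP in the gas phase. Then comes a 67.2 kcal/mol barrier in electronic energy above the complex of the two partners at ωB97M-V/def2-TZVP//B3LYP-D3(BJ)/def2-SVP in the gas phase, and the blind forecast of 52.0 kcal/mol for the barrier in electronic energy above the complex of the two partners at ωB97M-V/def2-TZVP//B3LYP-D3(BJ)/def2-SVP in the gas phase lies 15.2 kcal/mol under the calculated value.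

What does that climb ask of each partner? The electronic distortion energy of partner B at B3LYP-D3(BJ)/def2-SVP in the gas phase, 34.0 kcal/mol, is larger than that of partner A, 22.0 kcal/mol. Next to those two stands an electronic interaction energy of 3.4 kcal/mol between the two distorted partners at the transition state at B3LYP-D3(BJ)/def2-SVP in the gas phase. Which pair of frontier orbitals lies closer in energy? The gap from the HOMO of partner A to the LUMO of partner B at B3LYP-D3(BJ)/def2-SVP, 8.0 eV, is larger than the gap from the HOMO of partner B to the LUMO of partner A at B3LYP-D3(BJ)/def2-SVP, 6.9 eV.

Turn now to the geometry of the saddle point. The breaking bond begins with C8-O4 at 1.36 Å at the reactant end of the path and arrives at C8-O4 at 1.59 Å at the transition state. The forecast of 1.95 Å for C8-O4 is 0.36 Å longer than the calculated value. The bond forming on oxygen finishes with C5-O4 at 1.34 Å at the product end of the path, and the transition state holds C5-O4 at 1.61 Å at the transition state. The forecast of 1.85 Å for C5-O4 is 0.24 Å longer than the calculated value. Put the two side by side: C5-O4 at the transition state, 1.61 Å, and C8-O4, 1.59 Å, are about the same. For the carbon-carbon contact you have C8-C9 at 2.31 Å at the transition state and C8-C9 at 1.48 Å at the product end of the path.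

What measure do you use next? By bond order is meant the Wiberg bond order in the IAO basis, by charge the IAO charge, at B3LYP-D3(BJ)/def2-SVP. The bonds that form and break carry a C8-C9 bond order of 0.23 at the transition state, a C5-O4 bond order of 0.63 and a C8-O4 bond order of 0.67. The two carbons of partner B keep a C5-C9 bond order of 2.17. How far has each bond come? C8-C9 has covered 22% of the way to its product bond order, while C5-O4 has covered 55% of the way to its product bond order. C8-O4 has covered 38% of the way to its product bond order, and C8-O4 is further along than C8-C9 at the transition state. By this measure C5-O4 is further along than C8-O4, so the forecaster's guess that the old carbon-oxygen bond would be largely broken first does not hold. On average the three forming and breaking bonds stand at 38% of their change in bond order at the transition state. How many stages does the path have? Along the path the bonds change in one stage. And the look of the transition state? The blind forecast that the transition state would be central does not hold: the transition state is early.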